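`CC(=O)OC[C:5](=[C:6]=[O:4])[C:7](C)=[O:2].[CH2:10]=[O:1]>>CC(=O)OC[C:5]1=[C:7](C)[O:2][CH2:10][O:1][C:6]1=[O:4]`

`C[C:7](=[O:2])[C:5](C1OCCO1)=[C:6]=[O:4].[CH2:10]=[O:1]>>C[C:7]1=[C:5](C2OCCO2)[C:6](=[O:4])[O:1][CH2:10][O:2]1`

The two reactions shown share their class: either one, taken from left to right as drawn, is a [4+2] cycloaddition of an alpha-oxoketene with a carbonyl compound to a 1,3-dioxin-4-one.

Both left-hand sides hold two molecules: formaldehyde, with a double bond between C10 and O1, and a ketene in which C6 is double-bonded to both O4 and C5, while C5 also carries the acetyl carbon C7, double-bonded to O2. Each right-hand side is one molecule with a six-membered ring. That ring runs through O2, C10, O1, C6, C5 and C7, with O4 outside it as a carbonyl oxygen on C6. In both reactions O2-C10 forms, and C6-O1 forms. No pair of atoms bonded on the left-hand side ends up unbonded on the right-hand side. C7-C5 rises to a double bond; O2-C7 drops to a single bond, C5-C6 drops to a single bond, and C10-O1 drops to a single bond. One group differs: in the acetoxymethyl member it is an acetoxymethyl group, attached through its methylene carbon, and in the 1,3-dioxolan-2-yl member a 1,3-dioxolan-2-yl group, attached through the ring carbon between its two oxygens. On each side the group stands on C5, itself an atom whose bonds change, and next to C6 and C7.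

Either member's reaction energy is a difference between the separate, relaxed molecules of the two sides: right-hand side less left-hand side; only the kind of energy changes; level and medium stay B3LYP-D3(BJ)/def2-SVP and the gas phase; the four numbers rest on the structures optimised at B3LYP-D3(BJ)/def2-SVP, on which the harmonic frequencies are computed at the same level; reaction energies are ranked with their signs, the more negative being the lower, and not ranked at 1.0 kcal/mol or less apart; in the free energies the temperature is 298.15 K and each molecule is an ideal gas at 1 atm; where two molecules become one, the free motion of two is traded for vibration in one, and the entropy so lost puts the reaction energy in free energy above the electronic one. Taken in electronic energy, the reaction energy is -36.4 kcal/mol in the acetoxymethyl member's case and -37.0 kcal/mol in the 1,3-dioxolan-2-yl member's; neither is named as the lower, since 0.6 kcal/mol is too close to call. The acetoxymethyl member's reaction energy in free energy amounts to -17.1 kcal/mol, the 1,3-dioxolan-2-yl member's to -18.5 kcal/mol; the two differ by 1.4 kcal/mol, with the 1,3-dioxolan-2-yl member the lower. The difference, the 1,3-dioxolan-2-yl member's reaction energy less the acetoxymethyl member's, is itself a reaction energy: that of a formal exchange, the 1,3-dioxolan-2-yl member's reaction run forwards and the acetoxymethyl member's run backwards. On going from electronic energy to free energy the reaction energy of the acetoxymethyl member shifts by +19.3 kcal/mol, the one of the 1,3-dioxolan-2-yl member by +18.5 kcal/mol; the difference reads -0.6 kcal/mol in electronic energy and -1.4 kcal/mol in free energy and so changes by 0.8 kcal/mol. From 468 reactions of this class 824 pairs were formed and counted: signs aside, the median is 19.7 kcal/mol for a reaction energy's shift and 0.4 kcal/mol for a difference's change, and 0.8 kcal/mol bounds the change in eight pairs out of ten; of 551 pairs with a lower member in electronic energy, that member is still the lower in free energy in 498, the other one in 3, and the call is too close in 50; this pair was itself counted. If the pair is a new one of this class, estimate the difference in free energy by the one in electronic energy; eight times out of ten the two lie within 0.8 kcal/mol; the ranking is kept in 498 of 551 ranked pairs; single reaction energies are shifted at least twice as much, 19.7 kcal/mol against 0.4 kcal/mol in the median; the accuracy of the harmonic treatment is not what these counts test. This pair: a change of 0.8 kcal/mol in the difference, within the 0.8 kcal/mol that covers eight pairs in ten; in electronic energy no lower member can be named, while in free energy the 1,3-dioxolan-2-yl member lies lower.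

How often such an estimate holds was counted on some computed cases of the class; for further cases it may hold less often.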